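The drawing: `F[C@@H:1]([CH:9]=[CH2:2])[CH2:7][C:6](c1ccccc1)=[CH2:3]>>F/[CH:1]=[CH:9]/[CH2:2][CH2:3][C:6](c1ccccc1)=[CH2:7]`. The forecaster thought straight away of the phenyl group on C6. The chain runs C3, C6, C7, C1, C9, C2, and its two ends are the methylene carbons C3 and C2. C9 stands between C1 and C2, and C6 stands between C7 and C3. C1 carries the fluorine and C6 carries the phenyl group. C1-C7 breaks and C2-C3 forms. In the product, C1 is a carbon of a double bond to C9 and still carries the fluorine, while C6 has its double bond to C7, and C2-C9 and C3-C6 have dropped from double to single bonds.

As drawn, from left to right, this step is a Cope rearrangement.

The forecaster pictured the chain at the saddle point as two allyl-like halves. It mistakenly thought that the phenyl group would spread out the partial radical character on those halves, but in an allyl unit that character lies on the end carbons, and the phenyl group sits on a middle carbon, C6. On the forecaster's premise, the phenyl group should bring the barrier down from the value of the unsubstituted diene. The same group should also pull the halves closer and tighten both partial bonds. The fluorine on C1 was thought to weaken the breaking bond slightly. The forecaster reasoned that the cost of organising the ring should be counted in the barrier as well. The forecaster expected the breaking bond C1-C7 to be somewhat longer than the forming bond C2-C3. It reasoned that the phenyl-bearing half and the fluorine would shift weight onto bond formation. Bond making and bond breaking should run about evenly, and that would put the transition state central on the path.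

Now to the saddle point itself. The calculation locates it with a single imaginary frequency of 347i cm-1, and the path has a single stage.

Take the new bond to begin with. In the product it stands as C2-C3 at 1.54 Å at the product end of the path. The optimised saddle point has C2-C3 at 1.78 Å at the transition state. The forecast of 1.95 Å for C2-C3 was 0.17 Å too long.

The bond that breaks comes next. The reactant carries C1-C7 at 1.53 Å at the reactant end of the path, and the saddle point carries C1-C7 at 1.76 Å at the transition state. The forecast of 2.05 Å for C1-C7 was 0.29 Å too long. Side by side, C2-C3 at the transition state, 1.78 Å, and C1-C7, 1.76 Å, are about the same.

Lengths are one way to follow the electrons; bond orders and charges are another. By bond order is meant the Wiberg bond order in the IAO basis, by charge the IAO charge, at B3LYP-D3(BJ)/def2-SVP. On the two end carbons of the new bond, C2 carries -0.28 e on C2 at the reactant end of the path, then -0.24 e on C2 at the transition state. C3 carries -0.30 e on C3 at the reactant end of the path, then -0.24 e on C3 at the transition state. At the fluorine-bearing carbon, the picture is 0.19 e on C1 at the reactant end of the path, then 0.19 e on C1 at the transition state.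

Around the ring, the fragment of C1, C9 and C2 has a C9-C1 bond order of 1.26 and a C2-C9 bond order of 1.30. The fragment around the phenyl-bearing C6 has a C7-C6 bond order of 1.24 and a C6-C3 bond order of 1.25. The two bonds that matter most to a chemist drawing the arrows come to a C2-C3 bond order of 0.68 and a C1-C7 bond order of 0.69.

How far has each of those two come? C2-C3 stands at 69% of its change in bond order, and C1-C7 stands at 30% of its change in bond order. C2-C3 is further along than C1-C7 at the transition state, and along the path C2-C3 changes before C1-C7. By this measure, bond making runs ahead of bond breaking, rather than about evenly with it as forecast. In the motion across the saddle point, of the stretching of the two forming and breaking bonds in the imaginary mode, C2-C3 makes up 55%. On average the two forming and breaking bonds stand at 50% of their change in bond order at the transition state. The blind forecast that the transition state would be central holds: the transition state is central.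

That leaves the height of the climb. Here the level is ωB97M-V/def2-TZVP//B3LYP-D3(BJ)/def2-SVP in the gas phase, energies are told in free energy (harmonic, 1 M) and a barrier is measured from the minimum at the reactant end of the path, save where something else is named.

Two continuum media come in first, as a side question. At B3LYP-D3(BJ)/def2-SVP, in electronic energy, the SMD (solvation model based on density) continuum model of toluene in place of the gas phase lowers the barrier, counted from the reactant at its lowest located minimum, by 1.3 kcal/mol. At B3LYP-D3(BJ)/def2-SVP, in electronic energy, the SMD (solvation model based on density) continuum model of acetonitrile in place of the gas phase lowers the barrier, counted from the reactant at its lowest located minimum, by 1.6 kcal/mol.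

Back in free energy, the two ends of the path are separated by a reaction energy of 1.3 kcal/mol at ωB97M-V/def2-TZVP//B3LYP-D3(BJ)/def2-SVP in the gas phase, in free energy (harmonic, 1 M), between the minima at the two ends of the path.

Now the barrier itself, across the methods. The barrier in free energy (harmonic, 1 M) above the minimum at the reactant end of the path in the gas phase, always with the saddle point and the minima on both sides as optimised at B3LYP-D3(BJ)/def2-SVP, comes to 31.9 kcal/mol at B3LYP-D3(BJ)/def2-SVP, 32.7 kcal/mol at B3LYP/6-31G(d), 31.6 kcal/mol at B3LYP-D3(BJ)/6-31G(d), 37.6 kcal/mol at ωB97X-D/6-311+G(d,p) and 39.6 kcal/mol at ωB97M-V/def2-TZVP. The blind forecast of 30.0 kcal/mol for the barrier in free energy (harmonic, 1 M) above the minimum at the reactant end of the path at ωB97M-V/def2-TZVP//B3LYP-D3(BJ)/def2-SVP in the gas phase was 9.6 kcal/mol too low.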